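In `CC[N+:7](=[CH2:3])[O-:8]` the nitrogen N7 bears an ethyl group, the oxygen O8 and the methylene end C3. In `O=[N+]([O-])[C:6]1=[CH:9]CCC1` a nitro group stands on C6, one of the two doubly bonded carbons of a five-membered carbon ring, and its neighbour C9 carries one hydrogen. The step joins the two partners as `CC[N+:7](=[CH2:3])[O-:8].O=[N+]([O-])[C:6]1=[CH:9]CCC1>>CC[N:7]1[CH2:3][C@@H:9]2CCC[C@:6]2([N+](=O)[O-])[O:8]1`. The step drawn here, read from left to right, is a 1,3-dipolar cycloaddition of a nitrone to an alkene. The ring that holds the reacting double bond sits under the dipole's middle atom, and the group on that ring's reacting carbon points away from that atom.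

Two bonds form, C3-C9 and O8-C6. C3-N7 drops to a single bond, and C9-C6 drops to a single bond. The nitro group stays on C6, which now holds O8 as well.

At the saddle point of this step the reacting atoms C3, N7, O8, C6 and C9 form a ring of five atoms. That saddle point and the minima on both sides were optimised at B3LYP-D3(BJ)/def2-SVP in gas phase, and each other level here is a single point on those geometries. How high does the saddle point stand over the separated molecules, and how far does that figure differ from level to level? How much energy lies between the two sides of the step?

For the figures that come next, unless the sentence names something else, read every energy as electronic energy at B3LYP-D3(BJ)/def2-SVP in the gas phase and every barrier as measured from the separated molecules.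

The shifts come before the barriers. Three of the single-point levels share one functional on three basis sets, and they are taken in turn. Set against B3LYP-D3(BJ)/def2-SVP, M06-2X/6-31G(d)//B3LYP-D3(BJ)/def2-SVP raises the barrier, counted from the separated molecules, by 3.1 kcal/mol; both barriers are in electronic energy in the gas phase. With the second basis set of the three, set against B3LYP-D3(BJ)/def2-SVP, M06-2X/6-311+G(d,p)//B3LYP-D3(BJ)/def2-SVP raises the barrier, counted from the separated molecules, by 5.7 kcal/mol; both barriers are in electronic energy in the gas phase. With the third, set against B3LYP-D3(BJ)/def2-SVP, M06-2X/def2-TZVP//B3LYP-D3(BJ)/def2-SVP raises the barrier, counted from the separated molecules, by 8.6 kcal/mol; both barriers are in electronic energy in the gas phase. A different functional on the basis set of the geometry's own level remains: set against B3LYP-D3(BJ)/def2-SVP, ωB97X-D/def2-SVP//B3LYP-D3(BJ)/def2-SVP raises the barrier, counted from the separated molecules, by 2.3 kcal/mol; both barriers are in electronic energy in the gas phase.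

What, then, are the barriers themselves? The starting point is a barrier of 2.0 kcal/mol above the separated molecules, in electronic energy at B3LYP-D3(BJ)/def2-SVP in the gas phase. In the same order of levels, the calculation next arrives at a barrier of 5.1 kcal/mol above the separated molecules, in electronic energy at M06-2X/6-31G(d)//B3LYP-D3(BJ)/def2-SVP in the gas phase. Then comes a barrier of 7.7 kcal/mol above the separated molecules, in electronic energy at M06-2X/6-311+G(d,p)//B3LYP-D3(BJ)/def2-SVP in the gas phase. The third basis set brings a barrier of 10.6 kcal/mol above the separated molecules, in electronic energy at M06-2X/def2-TZVP//B3LYP-D3(BJ)/def2-SVP in the gas phase. The remaining level has a barrier of 4.3 kcal/mol above the separated molecules, in electronic energy at ωB97X-D/def2-SVP//B3LYP-D3(BJ)/def2-SVP in the gas phase.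

Now the two ends of the step, taken in the same order. The geometry's own level gives a -37.6 kcal/mol reaction energy between the separate, relaxed molecules of the two sides, in electronic energy at B3LYP-D3(BJ)/def2-SVP in the gas phase. Next stands a -47.9 kcal/mol reaction energy between the separate, relaxed molecules of the two sides, in electronic energy at M06-2X/6-31G(d)//B3LYP-D3(BJ)/def2-SVP in the gas phase. Then comes a -42.6 kcal/mol reaction energy between the separate, relaxed molecules of the two sides, in electronic energy at M06-2X/6-311+G(d,p)//B3LYP-D3(BJ)/def2-SVP in the gas phase. The third basis set brings a -39.6 kcal/mol reaction energy between the separate, relaxed molecules of the two sides, in electronic energy at M06-2X/def2-TZVP//B3LYP-D3(BJ)/def2-SVP in the gas phase. The remaining level has a -44.7 kcal/mol reaction energy between the separate, relaxed molecules of the two sides, in electronic energy at ωB97X-D/def2-SVP//B3LYP-D3(BJ)/def2-SVP in the gas phase.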